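What number should I quote as "the barrier" of this ring closure?

The bonds to make and break can be read off the drawing, `FC(F)/[C:8](=[CH:5]\CCCC[CH:7]=[CH2:2])[CH:9]=[CH2:6]>>FC(F)[C:8]1=[CH:9][CH2:6][CH2:2][C@@H:7]2CCCC[C@@H:5]21`. Two bonds form, C5-C7 and C6-C2. C5-C8, C9-C6 and C7-C2 each drop to a single bond, and C8-C9 rises to a double bond. The step drawn here, read from left to right, is an intramolecular Diels-Alder reaction.

So one saddle point lies between these two structures. How high does it stand above the reactant? Does that height change with the kind of energy, with the level of theory, or with the medium?

Let us fix a starting point: here the level is ωB97M-V/def2-TZVP//B3LYP-D3(BJ)/def2-SVP in the gas phase, energies are told in electronic energy and a barrier is measured from the reactant at its lowest located minimum, save where something else is named. On that footing the calculation places the saddle point at a 24.5 kcal/mol barrier in electronic energy above the reactant at its lowest located minimum at ωB97M-V/def2-TZVP//B3LYP-D3(BJ)/def2-SVP in the gas phase.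

Now walk through the kinds of energy, one at a time. Zero-point energy comes in next, and the step then has a 25.6 kcal/mol barrier in electronic energy with zero-point energy above the reactant at its lowest located minimum at ωB97M-V/def2-TZVP//B3LYP-D3(BJ)/def2-SVP in the gas phase.

Enthalpy is the next kind, with a 24.0 kcal/mol barrier in enthalpy above the reactant at its lowest located minimum at ωB97M-V/def2-TZVP//B3LYP-D3(BJ)/def2-SVP in the gas phase.

The free energy of activation is the Gibbs energy difference between the saddle point and the reactant at a given temperature and standard state, with thermal motion included. Here the step has a 29.3 kcal/mol barrier in free energy (harmonic, 1 atm) above the reactant at its lowest located minimum at ωB97M-V/def2-TZVP//B3LYP-D3(BJ)/def2-SVP in the gas phase.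

What happens when the low modes are treated differently? The answer is a 27.8 kcal/mol barrier in free energy (low modes after Grimme, 1 atm) above the reactant at its lowest located minimum at ωB97M-V/def2-TZVP//B3LYP-D3(BJ)/def2-SVP in the gas phase.

The standard state is the last choice of this family. The harmonic treatment then stands at a 29.3 kcal/mol barrier in free energy (harmonic, 1 M) above the reactant at its lowest located minimum at ωB97M-V/def2-TZVP//B3LYP-D3(BJ)/def2-SVP in the gas phase, and the treatment of low modes stands at a 27.8 kcal/mol barrier in free energy (low modes after Grimme, 1 M) above the reactant at its lowest located minimum at ωB97M-V/def2-TZVP//B3LYP-D3(BJ)/def2-SVP in the gas phase.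

Now keep the geometries and change the level. Side by side, the barrier in electronic energy above the reactant at its lowest located minimum in the gas phase, always with the saddle point and the minima on both sides as optimised at B3LYP-D3(BJ)/def2-SVP, comes to 18.0 kcal/mol at B3LYP-D3(BJ)/def2-SVP, 25.1 kcal/mol at B3LYP/6-31G(d), 21.7 kcal/mol at B3LYP-D3(BJ)/def2-TZVP, 20.6 kcal/mol at M06-2X/6-31G(d) and 24.5 kcal/mol at ωB97M-V/def2-TZVP.

What about the medium, with a continuum placed around the molecule? For one choice, going from the gas phase to a conductor-like polarizable continuum model of acetonitrile at B3LYP-D3(BJ)/def2-SVP, in electronic energy, moves the barrier, counted from the reactant at its lowest located minimum, by 1.0 kcal/mol: the two values count as about the same. The other medium comes next: going from the gas phase to a conductor-like polarizable continuum model of toluene at B3LYP-D3(BJ)/def2-SVP, in electronic energy, moves the barrier, counted from the reactant at its lowest located minimum, by 0.6 kcal/mol: the two values count as about the same.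

That leaves the place where the step leads.

The step has a reaction energy of -43.0 kcal/mol in electronic energy between the minima at the two ends of the path at B3LYP-D3(BJ)/def2-SVP in the gas phase.

It also shows a reaction energy of -44.2 kcal/mol in electronic energy between the minima at the two ends of the path at ωB97M-V/def2-TZVP//B3LYP-D3(BJ)/def2-SVP in the gas phase.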